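`C/[N+:2]([O-:8])=[CH:7]/C1CC1.C/[CH:3]=[CH:6]\C(F)(F)F`

Which alkene carbon ends up bonded to O8 when `C/[N+:2]([O-:8])=[CH:7]/C1CC1` meets `C/[CH:3]=[CH:6]\C(F)(F)F`: C3 with its methyl group, or C6 with its trifluoromethyl group?

Reading the partners first. In the dipole, C7 carries a cyclopropyl ring and a hydrogen, N2 carries a methyl group and the formal positive charge, and O8 carries the formal negative charge. In the alkene, C3 and C6 are the two ends of the double bond. One path as drawn is `C/[N+:2]([O-:8])=[CH:7]/C1CC1.C/[CH:3]=[CH:6]\C(F)(F)F>>C[N:2]1[O:8][C@@H:6](C(F)(F)F)[C@@H:3](C)[C@@H:7]1C1CC1`. Every path gives a five-membered ring made of N2, O8, C7, C3 and C6. In every path C7-N2 drops to a single bond, and C3-C6 drops to a single bond.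

Now the fork. The names all go by C3. On the two methyl-bearing carbon at carbon paths, C7-C3 forms and O8-C6 forms. On the two methyl-bearing carbon at oxygen paths, C7-C6 forms and O8-C3 forms. Note to self: C3 and C6 swap partners between the pairs. Each pair then splits into endo and exo, with the methyl group as the reference group. The carbon pair gives endo `C[C@@H]1[C@H](C(F)(F)F)ON(C)[C@H]1C1CC1` and exo `C[C@@H]1[C@H](C2CC2)N(C)O[C@@H]1C(F)(F)F`. The oxygen pair gives exo `C[C@@H]1ON(C)[C@H](C2CC2)[C@@H]1C(F)(F)F` and endo `C[C@@H]1ON(C)[C@@H](C2CC2)[C@@H]1C(F)(F)F`.

Two things are open. How far have the two new bonds come at each transition state? And what barrier does each path have?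

For how far a bond has come, bond orders are Wiberg bond orders in the IAO basis, at B3LYP-D3(BJ)/def2-SVP. Start with C7-C3 at 2.11 Å and O8-C6 at 2.10 Å at the transition state of the endo methyl-bearing carbon at carbon path. In bond order, C7-C3 stands at 45% of its change in bond order, and O8-C6 stands at 37% of its change in bond order. Same questions for the exo path of the oxygen pair, which has C7-C6 at 2.26 Å and O8-C3 at 2.03 Å at the transition state of the exo methyl-bearing carbon at oxygen path. There C7-C6 stands at 37% of its change in bond order, and O8-C3 stands at 42% of its change in bond order. Back to the carbon pair, exo this time, with C7-C3 at 2.16 Å and O8-C6 at 2.09 Å at the transition state of the exo methyl-bearing carbon at carbon path. Here C7-C3 stands at 43% of its change in bond order, and O8-C6 stands at 36% of its change in bond order. Then the endo path of the oxygen pair, with C7-C6 at 2.21 Å and O8-C3 at 2.01 Å at the transition state of the endo methyl-bearing carbon at oxygen path. For this one, C7-C6 stands at 38% of its change in bond order, and O8-C3 stands at 42% of its change in bond order.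

On to the energies. Unless the sentence names something else, read every energy as electronic energy at ωB97M-V/def2-TZVP on geometries from B3LYP-D3(BJ)/def2-SVP in the gas phase and every barrier as measured from the separated molecules. All four paths leave from the same two molecules. In the calculation, in rising order of the barrier in electronic energy above the separated molecules at ωB97M-V/def2-TZVP//B3LYP-D3(BJ)/def2-SVP in the gas phase: the endo methyl-bearing carbon at oxygen path, 10.0 kcal/mol; the exo methyl-bearing carbon at oxygen path, 11.4 kcal/mol; the endo methyl-bearing carbon at carbon path, 14.5 kcal/mol, and the exo methyl-bearing carbon at carbon path, 14.5 kcal/mol, about the same. The four paths span a range of 4.5 kcal/mol between the lowest and the highest value of the barrier in electronic energy above the separated molecules at ωB97M-V/def2-TZVP//B3LYP-D3(BJ)/def2-SVP in the gas phase in the series.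

Inside the oxygen pair, the endo methyl-bearing carbon at oxygen path is favoured over the exo methyl-bearing carbon at oxygen path, of the paths computed. On the gap within that pair, the barrier in electronic energy above the separated molecules at ωB97M-V/def2-TZVP//B3LYP-D3(BJ)/def2-SVP in the gas phase of the endo methyl-bearing carbon at oxygen path lies 1.4 kcal/mol below that of the exo methyl-bearing carbon at oxygen path.

Back to the question from the top: does O8 go to C3 or to C6? Comparing the two endo paths, the barrier in electronic energy above the separated molecules at ωB97M-V/def2-TZVP//B3LYP-D3(BJ)/def2-SVP in the gas phase of the endo methyl-bearing carbon at oxygen path lies 4.5 kcal/mol below that of the endo methyl-bearing carbon at carbon path. Setting the exo path of the carbon pair against the same partner, the barrier in electronic energy above the separated molecules at ωB97M-V/def2-TZVP//B3LYP-D3(BJ)/def2-SVP in the gas phase of the exo methyl-bearing carbon at carbon path lies 4.5 kcal/mol above that of the endo methyl-bearing carbon at oxygen path.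

Where does each transition state stand along its own path? For the carbon pair, the transition state of the endo methyl-bearing carbon at carbon path is central, and the transition state of the exo methyl-bearing carbon at carbon path is early. For the oxygen pair, the transition state of the exo methyl-bearing carbon at oxygen path is early, and the transition state of the endo methyl-bearing carbon at oxygen path is central. On the two new bonds of that endo path, O8-C3 and C7-C6 are about equally far along at the transition state of the endo methyl-bearing carbon at oxygen path.

Now the products. Computed for the four paths, in rising order of the reaction energy in electronic energy between the separate, relaxed molecules of the two sides at ωB97M-V/def2-TZVP//B3LYP-D3(BJ)/def2-SVP in the gas phase: the endo methyl-bearing carbon at oxygen path, -34.7 kcal/mol, and the exo methyl-bearing carbon at oxygen path, -34.5 kcal/mol, about the same; the exo methyl-bearing carbon at carbon path, -32.5 kcal/mol, and the endo methyl-bearing carbon at carbon path, -32.4 kcal/mol, about the same.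

Does the reaction energy go along with the barrier here?

Among the four paths, in every pair that differs in both, the lower barrier in electronic energy above the separated molecules at ωB97M-V/def2-TZVP//B3LYP-D3(BJ)/def2-SVP in the gas phase goes with the lower reaction energy between the separate, relaxed molecules of the two sides; in one further pair the barrier differs though the reaction energy does not.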